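What can be trusted before any calculation is what is attached to what. The drawn molecule `O=[C:2]1[CH2:3][C@:5](c2ccncc2)(C(F)(F)F)[O:6]1` has a four-membered ring. C2 carries a carbonyl oxygen outside the ring and is bonded to C3 and O6. C3 is a methylene. C5 carries a trifluoromethyl group and a pyridyl group, and it is bonded to C3 and O6.

Which bonds can go? Two pairs of ring bonds are on offer. In the loss of a ketene, `O=[C:2]1[CH2:3][C@:5](c2ccncc2)(C(F)(F)F)[O:6]1>>O=[C:2]=[CH2:3].FC(F)(F)[C:5](c1ccncc1)=[O:6]`, C3-C5 breaks and O6-C2 breaks, leaving `C=C=O` and the ketone `O=C(c1ccncc1)C(F)(F)F`. In the loss of carbon dioxide, `O=[C:2]1[CH2:3][C@@:5](c2ccncc2)(C(F)(F)F)[O:6]1>>O=[C:2]=[O:6].FC(F)(F)[C:5](c1ccncc1)=[CH2:3]`, C3-C2 breaks and C5-O6 breaks, leaving `O=C=O` and the alkene `C=C(c1ccncc1)C(F)(F)F`. The reactants drawn for the two paths are mirror images, but either enantiomer can take either path.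

What could be said from the drawings alone? The forecaster reasoned that the two carbon-oxygen double bonds of carbon dioxide were stronger than the carbon-carbon double bond and the carbonyl of a ketene. A good part of that difference should reach the transition state. The forecaster argued that the trifluoromethyl group on C5 would penalize both paths. That penalty should leave the ordering in place, and it should trim the margin suggested by product stabilities alone. The forecaster expected that the carbon dioxide path would have the lower barrier and that its margin would be reduced.

Before any height is quoted, a sceptic asks what it is counted from: barriers are counted from the reactant at its lowest located minimum; unless something else is named they are given in electronic energy, in the gas phase, at ωB97M-V/def2-TZVP//B3LYP-D3(BJ)/def2-SVP. Now the two heights: the blind forecast that the loss of carbon dioxide path would have the lower barrier holds: the barrier in electronic energy above the reactant at its lowest located minimum at ωB97M-V/def2-TZVP//B3LYP-D3(BJ)/def2-SVP in the gas phase on the loss of carbon dioxide path, 46.5 kcal/mol, is lower than that on the loss of a ketene path, 57.9 kcal/mol. The blind forecast of 8.0 kcal/mol for the gap by which the loss of carbon dioxide path would lie below the other, both barriers taken in electronic energy above the reactant at its lowest located minimum at ωB97M-V/def2-TZVP//B3LYP-D3(BJ)/def2-SVP in the gas phase, came out 3.4 kcal/mol too small.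

A height leaves open what the bonds are doing at the top. A scale comes next: by bond order is meant the Wiberg bond order in the IAO basis, at B3LYP-D3(BJ)/def2-SVP. On the ketene side, the two breaking bonds are the ones to check: C3-C5 stands at 60% of its change in bond order at the transition state of the loss of a ketene path, and O6-C2 stands at 67% of its change in bond order. The same check on the carbon dioxide side brings this: C3-C2 stands at 43% of its change in bond order at the transition state of the loss of carbon dioxide path, and C5-O6 stands at 78% of its change in bond order. C5-O6 is further along than C3-C2 at the transition state of the loss of carbon dioxide path.

Where does this leave the fork? The barrier in electronic energy above the reactant at its lowest located minimum at ωB97M-V/def2-TZVP//B3LYP-D3(BJ)/def2-SVP in the gas phase of the loss of carbon dioxide path lies 11.4 kcal/mol below that of the loss of a ketene path, and the loss of carbon dioxide path is favoured over the loss of a ketene path, of the paths computed.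

What sets the two transition states apart? One candidate is how far the breaking has gone overall. The mean share of their change in bond order that the two breaking bonds have made at the transition state of the loss of a ketene path, 63%, and that at the transition state of the loss of carbon dioxide path, 60%, are about the same. Do the two bonds of a path keep pace with each other? The synchronicity at the transition state of the loss of carbon dioxide path, 0.71, is smaller than that at the transition state of the loss of a ketene path, 0.94. Where do the saddle points stand along their paths? The transition state is late in both paths. And the two product sides? The reaction energy in electronic energy between the separate, relaxed molecules of the two sides at ωB97M-V/def2-TZVP//B3LYP-D3(BJ)/def2-SVP in the gas phase on the loss of carbon dioxide path, -9.7 kcal/mol, is lower than that on the loss of a ketene path, 33.3 kcal/mol. One doubt remains: does the ordering hang on the method? The barrier in electronic energy above the reactant at its lowest located minimum at B3LYP-D3(BJ)/def2-SVP in the gas phase on the loss of carbon dioxide path, 40.1 kcal/mol, is lower than that on the loss of a ketene path, 53.5 kcal/mol.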